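One group is exchanged: the alkyne `[CH:8]#[C:3]c1ccc(OC)cc1` carries a 4-methoxyphenyl group on C3, and the alkyne `C#CB(OC)OC` carries a dimethoxyboryl group on that same atom. Each meets the same partner, `C=[NH+][CH2-]`. The drawn reactions are `[CH2:7]=[NH+:5][CH2-:2].COc1ccc([C:3]#[CH:8])cc1>>COc1ccc([C:3]2=[CH:8][CH2:7][NH:5][CH2:2]2)cc1` and `[CH2:7]=[NH+:5][CH2-:2].COB(OC)[C:3]#[CH:8]>>COB(OC)[C:3]1=[CH:8][CH2:7][NH:5][CH2:2]1`. Two bonds form, C7-C8 and C2-C3, and a five-membered ring closes through C3, C8, C7, N5 and C2. The varied group therefore stands directly on an atom that takes up a new bond, while C8, at the other end of the triple bond, carries a hydrogen.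

What has to be known? How high is the barrier with each group? Does the exchange touch only the bond at C3, or the bond at C8 as well? Where does each reaction end?

Unless something else is named, barriers are counted from the separated molecules and given in electronic energy, in the gas phase, at ωB97M-V/def2-TZVP//B3LYP-D3(BJ)/def2-SVP. On the barrier itself, from the 4-methoxyphenyl member to the dimethoxyboryl member the barrier in electronic energy above the separated molecules at ωB97M-V/def2-TZVP//B3LYP-D3(BJ)/def2-SVP in the gas phase goes down by 6.6 kcal/mol, from 2.2 kcal/mol to -4.4 kcal/mol.

Beside the barrier, the structures at the saddle point have to be looked at. The bond orders are of Wiberg's kind, in the IAO basis, at B3LYP-D3(BJ)/def2-SVP. The transition state is early in both members.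

The bond at the carbon that holds the varied group comes up for inspection now. How long is C2-C3 in each member? C2-C3 at the transition state of the 4-methoxyphenyl member, 2.60 Å, is shorter than that bond at the transition state of the dimethoxyboryl member, 2.68 Å. How far has that bond come? C2-C3 stands at 15% of its change in bond order at the transition state of the 4-methoxyphenyl member, and C2-C3 stands at 10% of its change in bond order at the transition state of the dimethoxyboryl member.

And what of C7-C8, at the carbon bearing the hydrogen? The two members are about the same in the C7-C8 distance and the share of its change in bond order that C7-C8 has made, all at the transition state. How do the two distances compare within each transition state? C2-C3 at the transition state of the 4-methoxyphenyl member, 2.60 Å, is longer than C7-C8, 2.43 Å, and C7-C8 at the transition state of the dimethoxyboryl member, 2.41 Å, is shorter than C2-C3, 2.68 Å.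

Where does each step end? The reaction energy in electronic energy between the separate, relaxed molecules of the two sides at ωB97M-V/def2-TZVP//B3LYP-D3(BJ)/def2-SVP in the gas phase for the dimethoxyboryl member, -81.8 kcal/mol, is higher than that for the 4-methoxyphenyl member, -87.0 kcal/mol.

How far do the barriers hang on the level? The barrier in electronic energy above the separated molecules at B3LYP-D3(BJ)/def2-SVP in the gas phase for the 4-methoxyphenyl member, -0.1 kcal/mol, is higher than that for the dimethoxyboryl member, -7.0 kcal/mol.

Does the C2-C3 distance at the transition state go along with the barrier here?

In this pair the lower barrier in electronic energy above the separated molecules at ωB97M-V/def2-TZVP//B3LYP-D3(BJ)/def2-SVP in the gas phase goes with the longer C2-C3 distance at the transition state.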